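The forecaster's first thought came on seeing this drawing: `C[CH:9](O)[CH2:3][NH:7]/[CH:8]=[CH:4]\N>>C[C@H:9](O)[C@H:4](N)/[CH:8]=[NH+:7]\[CH2-:3]`. The forecaster thought of a shift of a saturated carbon across a span of three atoms, which is a miscount, as the span takes in C3, N7, C8 and C4.

Reading the drawing from the left, C9 carries a methyl group and a hydroxyl group and is bonded to C3. C3 is a methylene carbon on the amine nitrogen N7. N7 is also bonded to C8, and C8 is double-bonded to C4, which carries an amino group. On the right, C9 is bonded to C4, N7 has a formal plus charge and C3 has a formal minus charge. So C9-C3 breaks, C9-C4 forms, C8-C4 drops to a single bond and N7-C8 rises to a double bond.

The forecaster reasoned that C9 had to travel past N7 and C8 to reach C4. It reasoned, mistakenly, that a concerted shift of this kind would be orbitally unfavourable; with the lone pair on N7 taking part, the shift is allowed by orbital symmetry. The forecaster judged that the charge-separated product would lie high above the neutral reactant. The forecaster inferred its figure for the barrier from these two points. Because the product should lie so high, the transition state was expected to resemble it. The new bond C9-C4 should already be fairly developed, and the old bond C9-C3 should be stretched past the midpoint of its breaking. The forecaster pictured C9 closer to C4 than to C3, so that C9-C4 would come out the shorter of the two. The forecaster concluded that the transition state would be late.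

Now the calculation. At its transition state the reacting atoms C9, C3, N7, C8 and C4 form a ring of five atoms. This structure has a single imaginary frequency of 461i cm-1. Along the path the bonds change in one stage.

Next the energies, with the convention noted for later: energies are given in electronic energy at ωB97M-V/def2-TZVP//B3LYP-D3(BJ)/def2-SVP in the gas phase, unless something else is named, and a barrier is counted from the minimum at the reactant end of the path. Over the whole step the calculation has a 31.4 kcal/mol reaction energy in electronic energy between the minima at the two ends of the path at ωB97M-V/def2-TZVP//B3LYP-D3(BJ)/def2-SVP in the gas phase. For the climb itself, on the geometries optimised at B3LYP-D3(BJ)/def2-SVP, the saddle point's and those of the minima on both sides, the barrier in electronic energy above the minimum at the reactant end of the path in the gas phase comes to 74.6 kcal/mol at B3LYP-D3(BJ)/def2-SVP, 83.2 kcal/mol at M06-2X/def2-TZVP and 84.2 kcal/mol at ωB97M-V/def2-TZVP. The blind forecast of 62.0 kcal/mol for the barrier in electronic energy above the minimum at the reactant end of the path at ωB97M-V/def2-TZVP//B3LYP-D3(BJ)/def2-SVP in the gas phase lies 22.2 kcal/mol under the calculated value.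

On to the geometry, taking the two bonds at C9 one at a time. On the C3 side the calculation has C9-C3 at 1.54 Å at the reactant end of the path, and next comes C9-C3 at 2.53 Å at the transition state. The forecast of 2.25 Å for C9-C3 is 0.28 Å shorter than the calculated value. On the C4 side there is C9-C4 at 1.55 Å at the product end of the path and C9-C4 at 2.38 Å at the transition state. The forecast of 2.15 Å for C9-C4 is 0.23 Å shorter than the calculated value.

Lengths are one measure, and bond orders and charges are another. Writing down what they mean here: the bond orders are of Wiberg's kind, in the IAO basis and the charges are IAO charges, at B3LYP-D3(BJ)/def2-SVP. The bonds at C9 stand with a bond order of 0.34 for C9-C4 at the transition state and a bond order of 0.37 for C9-C3. Along the chain between C3 and C4 the same structure has a bond order of 1.26 for C3-N7, a bond order of 1.42 for C8-C4 and a bond order of 1.25 for N7-C8.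

Charges go in pairs in these notes, one atom at a time. The methylene end gives C3 with a charge of -0.14 e at the reactant end of the path beside C3 with a charge of -0.33 e at the transition state. The carbon on the move gives C9 with a charge of 0.10 e at the reactant end of the path beside C9 with a charge of 0.00 e at the transition state. The carbon receiving it gives C4 with a charge of -0.11 e at the reactant end of the path beside C4 with a charge of -0.06 e at the transition state.

Last question: how far have the two main bonds come? C9-C3 stands at 63% of its change in bond order, and C9-C4 stands at 36% of its change in bond order. At the transition state, C9-C4 is less advanced than C9-C3. The two forming and breaking bonds have made 49% of their change in bond order on average at the transition state. On the position of the transition state along the path, the blind forecast that the transition state would be late does not hold: this is a central transition state.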